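Start with the ring of five atoms in which the bonds change, and read it off the reaction as drawn: `CC(C)[N-:1]/[N+:4](C)=[N:8]/C.C[CH:9]=[CH2:6]>>CC(C)[N:1]1[N:4](C)[N:8](C)[C@H:9](C)[CH2:6]1`. As drawn, from left to right, this step is a 1,3-dipolar cycloaddition of an azimine to an alkene.

In the azimine `CC(C)[N-:1]/[N+:4](C)=[N:8]/C`, three nitrogens stand in a chain: N1 carries the isopropyl group and the formal negative charge, N4 carries a methyl group and the formal positive charge, and N8 carries the other methyl group. The alkene `C[CH:9]=[CH2:6]` brings in two carbons, C9 with its methyl group and C6 as the methylene end. Now look across to the product `CC(C)[N:1]1[N:4](C)[N:8](C)[C@H:9](C)[CH2:6]1`, and you see the ring of five closed. N8-C9 forms at one end of the nitrogen chain and N1-C6 forms at the other. N8-N4 drops to a single bond, and C9-C6 drops to a single bond as well; both are drawn double on the left. The transition state on this path is endo, with the methyl group on C9 as the reference. Two things are open for you: where the transition state lies on the path, and whether the new bonds change together or one after the other.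

Before any number, you need the ground rules. Energies first: what follows is electronic energy at B3LYP-D3(BJ)/def2-SVP in the gas phase, with each barrier counted from the complex of the two partners, wherever nothing else is named. By bond order is meant the Wiberg bond order in the IAO basis, by charge the IAO charge.

So where does the transition state lie? The transition state lies at 51% of the stretch of the path in which the bonds change. Fix your eye on N8-C9 and N1-C6 at that point: 51% into the stretch of the path in which the bonds change, the electronic energy at B3LYP-D3(BJ)/def2-SVP in the gas phase stands at 21.5 kcal/mol above the complex of the two partners; N8-C9 is 2.14 Å long (bond order 0.40), N1-C6 is 2.13 Å long (0.42). The climb to this point comes out as a 21.5 kcal/mol barrier at B3LYP-D3(BJ)/def2-SVP in the gas phase, in electronic energy, above the complex of the two partners. Beside it stands a 24.6 kcal/mol barrier at ωB97M-V/def2-TZVP//B3LYP-D3(BJ)/def2-SVP in the gas phase, in electronic energy, above the complex of the two partners. The path runs in one stage.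

How far have the bond changes come here? Judged by how far the bond changes have come at the transition state, 41% on average (under 40% early, over 60% late), the transition state is central; the per cent of the stretch says where it lies on the way, which is another measure.

Now to the two new bonds. Do N8-C9 and N1-C6 change together, or one after the other? Along the path N1-C6 and N8-C9 change together. And which of them has come further at the transition state? N1-C6 and N8-C9 are about equally far along at the transition state. Where does each reach the midpoint of its change? N8-C9 reaches half of its change at 57% of the stretch of the path in which the bonds change, and N1-C6 reaches half of its change at 56% of that stretch.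

Stay with N8-C9 and N1-C6 and walk on along the path: 98% into the stretch of the path in which the bonds change, the electronic energy at B3LYP-D3(BJ)/def2-SVP in the gas phase stands at 12.1 kcal/mol below the complex of the two partners; N8-C9 is 1.61 Å long (bond order 0.91), N1-C6 is 1.58 Å long (0.94). At 98% of that stretch the path is not yet at its end: the energy there lies 9.2 kcal/mol above the minimum at the product end of the path. The calculation puts the step as a whole at a -21.3 kcal/mol reaction energy at B3LYP-D3(BJ)/def2-SVP in the gas phase, in electronic energy, between the minima at the two ends of the path.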